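Bonds to make and break, with the labels of `C[C:7]#[CH:9].COc1cccc([S:6][OH:2])c1>>COc1cccc([S@@:6](/[CH:9]=[CH:7]/C)=[O:2])c1`: C7-H2 and C9-S6 form, O2-H2 breaks. As drawn, from left to right, this step is a syn addition of a sulfenic acid to an alkyne over five centres, giving the vinyl sulfoxide. The alkyne `[CH:9]#[C:7]C` is propyne: C9 is its end carbon and carries one hydrogen, and C7 is the inner carbon and carries the methyl group. The sulfenic acid `COc1cccc([S:6][OH:2])c1` has S6 on a benzene ring, with a methoxy group meta to it; S6 is singly bonded to O2, and O2 carries H2. The hydrogen H2 passes from O2 to C7, and sulfur takes the end carbon of the alkyne. In the product `C/[CH:7]=[CH:9]/[S@@:6](=[O:2])c1cccc(OC)c1` the triple bond between C7 and C9 is drawn as a double bond, with the methyl group and S6 on opposite sides of it and with H2 and S6 on the same side. Sulfur and oxygen are drawn with a double bond there. S6 carries the ring, C9 and O2, and it is drawn as a stereocentre of one configuration. No structure was relaxed in a solvent model: each such model acts on the gas-phase geometries as they are; the zero of every barrier is the separated molecules; barriers are told in electronic energy, at B3LYP-D3(BJ)/def2-SVP. In the gas phase this step's barrier is 11.1 kcal/mol; in a conductor-like polarizable continuum model of acetonitrile it is 14.6 kcal/mol; the shift with the change of medium is +3.5 kcal/mol. In the class as counted, 338 steps, the same change of medium shifts the barrier by +3.0 kcal/mol in the median, and by +2.3 kcal/mol to +3.7 kcal/mol in eight of ten; this step is one of the counted; it lies within that span. When a further step of the class is taken up, its barrier in the gas phase plus 3.0 kcal/mol stands for the one in the conductor-like model of acetonitrile; the margin on that is 0.7 kcal/mol, the span's greatest distance from the median; the margin is on the shift alone, not on how true the continuum model is. This step's barrier by the rule is 11.1 kcal/mol plus 3.0 kcal/mol, which is 14.1 kcal/mol, while the conductor-like model of acetonitrile gives 14.6 kcal/mol; the two lie 0.5 kcal/mol apart, inside the margin; the barrier in the gas phase, left as it is, lies 3.5 kcal/mol from the value computed in the conductor-like model of acetonitrile.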